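Start with what sits at the reacting atoms in `C[C:6](=[S:2])[O:5][c:3]1cccc(-c2ccc(Cl)cc2)c1>>C[C:6]([S:2][c:3]1cccc(-c2ccc(Cl)cc2)c1)=[O:5]`: C6 carries a methyl group and is bound to both S2 and O5, and C3 is a ring carbon of an aryl group, with a hydrogen-bearing ring carbon on each side of it. The step drawn here, read from left to right, is a 1,3 shift of an aryl group from oxygen to sulfur in O-aryl thiono compounds.

Left-hand molecule: a thiono ester of acetic acid. O5 is the bridge here, linking C6 to the ring at C3, while S2 is terminal, bound to C6 alone. Right-hand molecule: the thiol ester of acetic acid with the same aryl group. Now S2 is the bridge between C6 and C3, and O5 is the terminal atom on C6. The two molecules are isomers, one on each side of the arrow, and neither carries a formal charge.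

The aryl group needs a careful look. It is a biphenyl unit: a second benzene ring is attached meta to C3, and that outer ring has a chlorine para to the bond joining the two rings.

Bond bookkeeping for the product side: C3-S2 is the new bond, and C3-O5 is gone. At the other end of the chain, O5-C6 rises to a double bond and C6-S2 drops to a single bond. Note for later: C3 is an aromatic ring carbon, bound to oxygen on the left and to sulfur on the right.

A reaction energy is the difference between the reactant and the product, each at its lowest located minimum; the two levels differ in how the energy is computed, not in the structures: the geometries are those of B3LYP-D3(BJ)/def2-SVP; electronic energies in the gas phase are used throughout. The reaction energy of this step is -11.2 kcal/mol at M06-2X/def2-TZVP, -12.4 kcal/mol at ωB97M-V/def2-TZVP: a shift of -1.2 kcal/mol. Among the 253 steps counted for this class, the median shift is -1.2 kcal/mol and eight of ten fall between -1.5 kcal/mol and -1.1 kcal/mol; this step, one of those counted, lies inside that span. For a further step of this class, its reaction energy at M06-2X/def2-TZVP less 1.2 kcal/mol stands for the one at ωB97M-V/def2-TZVP, allowing 0.3 kcal/mol, as far as that span reaches from the median; it is the shift's spread that the margin measures: how near either level comes to the true value is another matter. On this step -11.2 kcal/mol less 1.2 kcal/mol gives -12.4 kcal/mol, which is the value computed at ωB97M-V/def2-TZVP to the tenth; taken over unchanged, the value at M06-2X/def2-TZVP would lie 1.2 kcal/mol from the one at ωB97M-V/def2-TZVP.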